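The reaction as drawn is `C[C:1](C)=[C:6](N)[CH2:8][CH:9]=O>>C[C:1]1(C)[C:6](N)([CH:9]=O)[CH2:8]1`. A class means here the same pattern of bonds that form, break or change their order, between the same elements; its members are steps of two public data sets, computed anew. Two methyl groups sit on C1, and a double bond joins C1 to C6. Beyond that double bond, C6 bears an amino group and the methylene carbon C8. The two alkene carbons thus differ in what they carry: C1 has two carbon substituents, while C6 has a nitrogen and a carbon substituent. Neither alkene carbon bears a hydrogen. C8 has two hydrogens and stands between C6 and the aldehyde carbon C9, which bears one hydrogen and a double bond to oxygen. The reactant is an open-chain aldehyde, with one methylene carbon separating its carbonyl carbon from the alkene.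

The four reacting atoms, C1, C6, C8 and C9, are all carbon. The amino group and the two methyl groups stand directly on reacting atoms, yet the bonds that attach them stay as drawn, and so does the carbon-oxygen double bond of the aldehyde group. The changes lie within the carbon skeleton. C8-C9 breaks and C6-C9 forms, so the aldehyde group changes its point of attachment from C8 to C6. C8-C1 forms, and C6-C1 drops to a single bond. Every atom of the reactant is present in the product, and the hydrogens stay on the carbons that bear them as drawn. At the saddle point the reacting atoms form a ring of four atoms.

New in the product is a three-membered carbon ring made up of C1, C6 and C8. C1 keeps its two methyl groups, C6 now bears both the amino group and the aldehyde group, and C8 is a ring methylene.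

Gas phase, electronic energies, barriers from the minimum at the reactant end of the path; the geometries come from B3LYP-D3(BJ)/def2-SVP. Between M06-2X/def2-TZVP and ωB97M-V/def2-TZVP this step's barrier moves by +1.0 kcal/mol: from 65.7 kcal/mol to 66.7 kcal/mol. Over 256 steps of the class, computed alike, that change has a median of +0.8 kcal/mol; its middle eight tenths run from -0.4 kcal/mol to +2.1 kcal/mol: this step lies inside that span. For a next step of this class computed alike: add the class's median to the barrier at M06-2X/def2-TZVP and allow for 1.3 kcal/mol: in eight of ten or more of these steps the sum lay that near the barrier at ωB97M-V/def2-TZVP. On this step itself 65.7 kcal/mol with the median added gives 66.5 kcal/mol, 0.2 kcal/mol from the 66.7 kcal/mol at ωB97M-V/def2-TZVP: within that allowance; taken as it is, the barrier at M06-2X/def2-TZVP misses that at ωB97M-V/def2-TZVP by 1.0 kcal/mol; this step is one of the 256 steps counted.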